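`C[C@@H:3]1[N:9]=[N:7][CH2:8][CH:2]=[C:1]1c1ccoc1>>C/[CH:3]=[C:1](\c1ccoc1)[CH:2]=[CH2:8].[N:9]#[N:7]`

`C[C@@H:3]1[N:9]=[N:7][CH2:8][CH:2]=[C:1]1Cl>>C/[CH:3]=[C:1](\Cl)[CH:2]=[CH2:8].[N:9]#[N:7]`

The pair shown is made of two reactions of a single class: each time, from left to right as drawn, a retro-Diels-Alder loss of dinitrogen from a 3,6-dihydropyridazine to a diene.

The single change between the two structures is the group on C1: a 3-furyl ring in the 3-furyl member, a chlorine atom in the chloro member. The left-hand side of each reaction is one molecule, built on a six-membered ring with two adjacent nitrogen atoms. Its ring runs from C1 through C2, C8, N7, N9 and C3 back to C1, and C3 carries a methyl group. The right-hand side of each reaction is two molecules: an open-chain diene with the carbon sequence C3, C1, C2, C8, and dinitrogen, made of N7 and N9. In both reactions, C3-N9 and C8-N7 break. C3-C1 and C2-C8 rise to double bonds, N7-N9 rises to a triple bond, and C1-C2 drops to a single bond. The changed group stands directly on C1, on both sides, and C1 is itself an atom whose bonds change. On the left-hand side, C1 is a ring atom next to C3, which holds the bond to N9. On the right-hand side, C1 is an inner carbon of the diene, between C3 and C2.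

Neither kind of energy has structures of its own: structures and harmonic frequencies are those of B3LYP-D3(BJ)/def2-SVP; both reaction energies are defined alike: the difference between the separate, relaxed molecules of the two sides, with the left-hand side subtracted; lower means more negative or less positive, and a lower member is named only where the two differ by more than 1.0 kcal/mol; the level B3LYP-D3(BJ)/def2-SVP and the gas phase are common to the four reaction energies; each free energy is that of ideal gases at 1 atm and 298.15 K; one molecule ends as two in both reactions: translation and rotation are gained at the cost of vibration, a gain of entropy that the free energy counts and the electronic energy does not.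

In electronic energy the 3-furyl member shows a reaction energy of -29.2 kcal/mol, the chloro member one of -33.9 kcal/mol, so that the chloro member lies 4.7 kcal/mol lower.

The 3-furyl member's reaction energy in free energy amounts to -44.6 kcal/mol, the chloro member's to -49.0 kcal/mol, so that the chloro member lies 4.4 kcal/mol lower.

Run the chloro member's reaction forwards and the 3-furyl member's backwards, on paper: the energy of that exchange is the chloro member's reaction energy less the 3-furyl member's.

Between electronic energy and free energy the shifts in reaction energy are -15.4 kcal/mol for the 3-furyl member, -15.1 kcal/mol for the chloro member; with its sign, the difference is -4.7 kcal/mol before and -4.4 kcal/mol after the change, 0.3 kcal/mol apart.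

From 253 reactions of this class 315 pairs were formed and counted: a pair's difference changes by a median of 0.4 kcal/mol, against 14.8 kcal/mol for a reaction energy alone, both as sizes; in eight pairs out of ten the change is 0.8 kcal/mol or less; 240 pairs can be ranked in electronic energy, and in free energy the ranking is unchanged in 216, reversed in none and lost, as too close, in 24; this pair was itself counted for the class.

If a pair is a new one of this class, estimate the difference in free energy by the one in electronic energy; eight times out of ten the two lie within 0.8 kcal/mol; the ranking is kept in 216 of 240 ranked pairs; a difference changes by 0.4 kcal/mol in the median, a reaction energy on its own shifts by 14.8 kcal/mol: at least twice as much; the 0.8 kcal/mol reflects how the differences scatter, not how accurate the harmonic treatment is.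

This pair's own difference changes by 0.3 kcal/mol between the two settings, within the rule's 0.8 kcal/mol; the chloro member stays the lower member, in electronic energy and in free energy.

How often such an estimate holds was counted on some computed cases of the class; for further cases it may hold less often.

With the geometries unchanged, a better level, ωB97M-V/def2-TZVP, gives electronic reaction energies of -34.9 kcal/mol for the 3-furyl member and -38.3 kcal/mol for the chloro member.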